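`CC/[N:1]=[C:7](\C)[O:9][C:2](=O)c1ccc(Br)cc1`

In the reactant as drawn, N1 carries an ethyl group and is double-bonded to C7. C7 bears a methyl group and O9, and O9 is bonded to C2, the carbonyl carbon of a para-bromobenzoyl group. The reaction reads `CC/[N:1]=[C:7](\C)[O:9][C:2](=O)c1ccc(Br)cc1>>CC[N:1]([C:7](C)=[O:9])[C:2](=O)c1ccc(Br)cc1`. In the product, N1 carries the ethyl group, the acetyl carbon C7 and the benzoyl carbon C2. N1-C2 forms and O9-C2 breaks in the same step, while C7-O9 rises to a double bond and C7-N1 drops to a single bond.

The step drawn here, read from left to right, is a Mumm rearrangement.

The forecaster expected the lone pair on N1 to add to C2 while O9-C2 stretched. The forecaster pictured a cyclic transition state through N1, C7, O9 and C2. It reasoned that reaching this ring would mean bending the reactant out of its conjugated geometry, and that this cost should set the barrier. The forecaster also expected a downhill step because a carbon-oxygen double bond would replace a carbon-nitrogen double bond. It reasoned that two amide-like carbonyl groups should outweigh the ester linkage of the reactant.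

The level is ωB97M-V/def2-TZVP//B3LYP-D3(BJ)/def2-SVP in the gas phase, the energies are given in electronic energy and a barrier is counted from the reactant at its lowest located minimum, unless something else is named.

For the climb to the saddle point, the calculation finds a barrier of 21.5 kcal/mol in electronic energy above the reactant at its lowest located minimum at ωB97M-V/def2-TZVP//B3LYP-D3(BJ)/def2-SVP in the gas phase. On the height of that saddle point, the blind forecast of 30.0 kcal/mol for the barrier in electronic energy above the reactant at its lowest located minimum at ωB97M-V/def2-TZVP//B3LYP-D3(BJ)/def2-SVP in the gas phase was 8.5 kcal/mol too high.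

The count can begin at another place, the minimum from which the path itself starts. The same saddle point also carries a barrier of 18.8 kcal/mol in electronic energy above the minimum at the reactant end of the path at ωB97M-V/def2-TZVP//B3LYP-D3(BJ)/def2-SVP in the gas phase.

The method is the next thing to vary. Level after level on the same structures (the saddle point and the minima on both sides, from B3LYP-D3(BJ)/def2-SVP), the barrier in electronic energy above the reactant at its lowest located minimum in the gas phase reads 20.5 kcal/mol at B3LYP-D3(BJ)/def2-SVP, 24.8 kcal/mol at M06-2X/6-31G(d), 19.3 kcal/mol at PBE0-D3(BJ)/def2-SVP, 21.0 kcal/mol at ωB97X-D/def2-SVP and 21.5 kcal/mol at ωB97M-V/def2-TZVP. Each single-point method can then be held against the method that supplied the geometries. Set against B3LYP-D3(BJ)/def2-SVP, M06-2X/6-31G(d)//B3LYP-D3(BJ)/def2-SVP raises the barrier, counted from the reactant at its lowest located minimum, by 4.3 kcal/mol; both barriers are in electronic energy in the gas phase. In the same comparison, set against B3LYP-D3(BJ)/def2-SVP, PBE0-D3(BJ)/def2-SVP//B3LYP-D3(BJ)/def2-SVP lowers the barrier, counted from the reactant at its lowest located minimum, by 1.2 kcal/mol; both barriers are in electronic energy in the gas phase. Finally, set against B3LYP-D3(BJ)/def2-SVP, ωB97X-D/def2-SVP//B3LYP-D3(BJ)/def2-SVP moves the barrier, counted from the reactant at its lowest located minimum, by 0.5 kcal/mol: the two values count as about the same; both barriers are in electronic energy in the gas phase.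

The step closes with a -14.5 kcal/mol reaction energy in electronic energy between the minima at the two ends of the path at ωB97M-V/def2-TZVP//B3LYP-D3(BJ)/def2-SVP in the gas phase. The geometry's own level shows a -16.1 kcal/mol reaction energy in electronic energy between the minima at the two ends of the path at B3LYP-D3(BJ)/def2-SVP in the gas phase. Beside these stands a -12.5 kcal/mol reaction energy in electronic energy between the reactant and the product, each at its lowest located minimum at ωB97M-V/def2-TZVP//B3LYP-D3(BJ)/def2-SVP in the gas phase. The blind forecast of -14.0 kcal/mol for the reaction energy in electronic energy between the reactant and the product, each at its lowest located minimum at ωB97M-V/def2-TZVP//B3LYP-D3(BJ)/def2-SVP in the gas phase was 1.5 kcal/mol too low, which counts as a hit.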